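Notes to self on this step. The forecaster had the structures, the bonds that change, the level, the medium and what was asked. It had no number from the calculation. The drawn reaction is `Fc1cccc([C:9]#[N+:2][O-:7])c1.C[C:1]#[C:4]C(F)(F)F>>C[c:1]1[o:7][n:2][c:9](-c2cccc(F)c2)[c:4]1C(F)(F)F`. The step drawn here, read from left to right, is a 1,3-dipolar cycloaddition of a nitrile oxide to an alkyne. Partner A is `[O-:7][N+:2]#[C:9]c1cccc(F)c1`, which bears N2, O7 and C9, and partner B is `C[C:1]#[C:4]C(F)(F)F`, which bears C1 and C4.

Reading the drawing first. In partner A, C9 carries the fluorophenyl ring and is triple-bonded to N2, and N2 bears O7. In partner B, a triple bond joins C1 and C4. C1 carries the methyl group and C4 carries the trifluoromethyl group. C9-C4 and O7-C1 form, so a ring of five atoms closes, running O7, N2, C9, C4, C1.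

Now the forecaster's line of thought. The forecaster reasoned that the trifluoromethyl group would make the alkyne a better partner for the carbon end of the dipole. The forecaster argued that the same group should polarize the triple bond and leave C1 as the more electrophilic carbon. The match of C9 with C4 was thought to be imperfect. The fluorophenyl ring on C9 should slow the dipole somewhat, and the internal alkyne should add cost at both termini. The forecaster concluded that the barrier would sit a little above that of a well-matched pair of partners. The forecaster expected C9-C4 to be the stronger interaction at the transition state and O7-C1 to be the longer bond. The forecaster judged that the transition state would be central.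

On to the calculation. The optimised transition state has a single imaginary frequency of 378i cm-1, and the path has a single stage. For the energies from here on, unless something else is named, barriers are counted from the separated molecules and given in electronic energy, in the gas phase, at B3LYP-D3(BJ)/def2-TZVP//B3LYP-D3(BJ)/def2-SVP. The calculation puts the climb at a barrier of 12.0 kcal/mol above the separated molecules, in electronic energy at B3LYP-D3(BJ)/def2-TZVP//B3LYP-D3(BJ)/def2-SVP in the gas phase. The blind forecast of 16.0 kcal/mol for the barrier in electronic energy above the separated molecules at B3LYP-D3(BJ)/def2-TZVP//B3LYP-D3(BJ)/def2-SVP in the gas phase proved 4.0 kcal/mol too high. For the step as a whole, the computed result is a reaction energy of -76.4 kcal/mol between the separate, relaxed molecules of the two sides, in electronic energy at B3LYP-D3(BJ)/def2-TZVP//B3LYP-D3(BJ)/def2-SVP in the gas phase.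

Next, the geometry of the two new bonds. The optimised structure has a C9-C4 distance of 2.31 Å at the transition state. The forecast of 2.20 Å for C9-C4 proved 0.11 Å too short, which counts as a hit. The second new bond comes in with an O7-C1 distance of 2.24 Å. The forecast of 2.38 Å for O7-C1 proved 0.14 Å too long, which counts as a hit. The guess that O7-C1 would be the longer bond does not hold, though: it is the shorter of the two at the transition state. For scale, the finished ring has a C9-C4 distance of 1.44 Å at the product end of the path and an O7-C1 distance of 1.34 Å.

Then the electrons. Between the frontier orbitals of the two partners, the gap from the HOMO of partner A to the LUMO of partner B at B3LYP-D3(BJ)/def2-SVP, 6.8 eV, is larger than the gap from the HOMO of partner B to the LUMO of partner A at B3LYP-D3(BJ)/def2-SVP, 6.4 eV. For what comes next, by bond order is meant the Wiberg bond order in the IAO basis, by charge the IAO charge, at B3LYP-D3(BJ)/def2-SVP. Which way has charge moved? Partner A has given up 0.04 e of charge at the transition state, and partner B has taken up 0.04 e of charge at the transition state.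

How far have the bonds come? The new bonds stand at a C9-C4 bond order of 0.24 at the transition state and an O7-C1 bond order of 0.21. The bonds within the partners stand at an N2-O7 bond order of 1.42, a C9-N2 bond order of 2.11 and a C4-C1 bond order of 2.50. In terms of progress, C9-C4 has made 20% of its change in bond order, and O7-C1 has made 18% of its change in bond order. The two forming bonds have made 19% of their change in bond order on average. The blind forecast that the transition state would be central does not hold: the transition state is early. On the same geometries the more reliable ωB97M-V/def2-TZVP gives this step a reaction energy of -87.8 kcal/mol.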